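`[cH:9]1nc([n:6]([c:3]1-[c:1]1[cH:5]c([nH]c(=O)[c:8]1[C:7]#N)-c1ccc(cc1)Br)[CH2:4]c1ccccc1)SC`

The part that moves is the C1-C3 bond, the single link between a pyridone ring and a five-membered imidazole ring.

`[cH:9]1nc([n:6]([c:3]1-[c:1]1[cH:5]c([nH]c(=O)[c:8]1[C:7]#N)-c1ccc(cc1)Br)[CH2:4]c1ccccc1)SC`

What happens here is the passage of two linked aromatic rings through a common plane. The pyridone ring also carries a bromophenyl group, and the imidazole ring carries a methylsulfanyl group on the carbon between its nitrogens; both stand away from the axis. Next to the axis, C8 bears a cyano group, C5 bears a hydrogen, N6 bears a methylene carbon and C9 bears a hydrogen. The labels needed below are C7, the cyano carbon, and H4, a hydrogen on the methylene of the benzyl group. In the flat form C8 lines up with C9, and C5 with N6. The neural network potential OrbMol v2 produced both energies and geometries.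

The forecaster, working from the drawing alone, saw that each ring had one substituted flank and one bare flank, and noted that the cyano group was slim and linear. The flat form in question looked like the easier of the two flat passages, since it kept the two substituted flanks on opposite sides, whereas the other passage would push the cyano group straight into the benzyl group. Two moderate contacts therefore seemed to set the cost, with H5 against the benzyl methylene judged the harder and C7 against H9 the milder. The forecaster reasoned that a five-membered ring splays its exterior bonds outward, which would relieve both contacts somewhat, and that the angles around C1 and C3 could open a little on the way to the flat form. Electron donation from the electron-rich imidazole into the electron-poor pyridone seemed to reward flattening and to keep the minimum from approaching perpendicular, and a weak attraction between H9 and the cyano group appeared likely to help a little. The forecaster therefore pictured a twisted minimum with the benzyl group swung out of the ring plane, and a modest cost for reaching the flat form, as no heavy groups collided head-on.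

The calculated path runs from the form it leaves, through the transition state, to the form it reaches. At the saddle point the twist of one ring against the other comes to 8°; it is about 35° in the form it leaves and about 55° in the form it reaches. The guess for the twist at the start, 55°, lay about 20° too wide. At the transition state the torsion angle C8-C1-C3-N6 comes to -170°. At the saddle point the angle C1-C3-N6 comes to 127°; it is 124° in the form it leaves and 122° in the form it reaches. C1-C3 is 1.46 Å at all three points. The forecast named two flank contacts, and the calculation yields a distance for each. Where C8 passes C9, the nearest approach is C7···H9 at 2.34 Å. Where C5 passes N6, H5···H4 closes to 1.88 Å at the saddle point.

Counting starts at the first minimum, with gas-phase electronic energy, unless said otherwise. The calculated path carries a 4.5 kcal/mol barrier in electronic energy. The path was traced from one initial conformer. For the barrier in electronic energy the guess, 4.5 kcal/mol, equals what was computed. Thermal terms added at the same points give a free energy barrier of 5.7 kcal/mol at 298 K (Grimme's treatment of low modes). The end lies at 0.3 kcal/mol in electronic energy against the start, which counts as level. In free energy at 298 K the end lies at -0.1 kcal/mol against the start. The potential was built to copy ωB97M-V in def2-TZVPD. All the values above belong to the single passage followed here. The passage with C8 facing N6 was not computed.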